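Start at the reactant end of the path, where every bond still stands as drawn on the left: `CCOC(=O)[C:7]#[N+:6][S-:3].CS[CH:1]=[CH2:2]>>CCOC(=O)[C:7]1=[N:6][S:3][CH2:2][C@@H:1]1SC`. As drawn, from left to right, this step is a 1,3-dipolar cycloaddition of a nitrile sulfide to an alkene.

On the left are two molecules. In the first, an ethyl ester group sits on C7, C7 is triple-bonded to N6, and N6 carries S3, with the plus charge drawn on N6 and the minus charge on S3. In the second, C1 carries a methylthio group and is double-bonded to C2, a methylene end. On the right the two have become one molecule with a ring of five atoms. Walk round that ring and you pass C7, N6, S3, C2, C1 and come back to C7. The ester group stays on C7 and the methylthio group stays on C1.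

Two bonds form: C7-C1 and S3-C2. The first joins the carbon with the ester group to the carbon with the methylthio group; the second joins the sulfur to the methylene end. C1-C2 drops to a single bond. C7-N6 is drawn triple on the left and double on the right.

Now the ground rules for the numbers: what follows is electronic energy at B3LYP-D3(BJ)/def2-SVP in the gas phase wherever nothing else is named, with each barrier counted from the complex of the two partners. Bond orders are Wiberg bond orders in the IAO basis.

Watch C7 and C1, and S3 and C2: at 25% of the stretch of the path in which the bonds change the electronic energy at B3LYP-D3(BJ)/def2-SVP in the gas phase is 11.0 kcal/mol above the complex of the two partners, with C7-C1 at 2.31 Å (bond order 0.19), S3-C2 at 2.87 Å (0.16). The path runs in one stage.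

Where does the transition state lie? The transition state comes at 34% of the stretch of the path in which the bonds change. How far have the bonds come by then? Judged by how far the bond changes have come, the transition state is early.

How high is the pass that a chemist running this step has to get over? The calculation gives a barrier of 11.6 kcal/mol in electronic energy above the complex of the two partners at B3LYP-D3(BJ)/def2-SVP in the gas phase. The check with a second method gives a barrier of 13.5 kcal/mol in electronic energy above the complex of the two partners at ωB97M-V/def2-TZVP//B3LYP-D3(BJ)/def2-SVP in the gas phase.

What do C7-C1 and S3-C2 look like close to the end of the stretch? At 99% of the stretch of the path in which the bonds change the electronic energy at B3LYP-D3(BJ)/def2-SVP in the gas phase is 28.9 kcal/mol below the complex of the two partners, with C7-C1 at 1.54 Å (bond order 0.96), S3-C2 at 2.15 Å (0.88). At 99% of that stretch the path is not yet at its end: the energy there lies 11.0 kcal/mol above the minimum at the product end of the path. The step as drawn carries a -39.9 kcal/mol reaction energy in electronic energy between the minima at the two ends of the path at B3LYP-D3(BJ)/def2-SVP in the gas phase. With the geometries unchanged, a better level, ωB97M-V/def2-TZVP, gives this step a reaction energy of -50.7 kcal/mol.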